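The exam question asks where the transition state of the reaction `C[Si:9]Cl.C[SiH:8](C)c1cccc(C(F)(F)F)c1>>C[Si@H:9](Cl)[Si:8](C)(C)c1cccc(C(F)(F)F)c1` lies, how high its barrier stands and what reaction energy the step has.

The answer starts from the structures. In `C[Si:9]Cl` the atom Si9 carries one methyl group and one chlorine atom, and these two groups are all it bears. In `C[SiH:8](C)c1cccc(C(F)(F)F)c1` the atom Si8 carries two methyl groups, the hydrogen H8 and a phenyl ring, and that ring has a trifluoromethyl group in the meta position. As drawn, the chlorine atom and the methyl group stay on Si9, and the two methyl groups and the ring stay on Si8. In the drawn product `C[Si@H:9](Cl)[Si:8](C)(C)c1cccc(C(F)(F)F)c1`, Si9 bears a methyl group, a chlorine atom, the former H8 and Si8, and Si8 bears three carbon groups and Si9. Three bonds change: Si9-Si8 forms, Si9-H8 forms and Si8-H8 breaks, so H8 moves from Si8 to Si9. As drawn, from left to right, this step is an insertion of a silylene into the Si-H bond of a hydrosilane. The silylene in this step bears a chlorine atom on its silicon.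

Two conventions come next, for the numbers along the path. Here energies are given in electronic energy at B3LYP-D3(BJ)/def2-SVP in the gas phase and a barrier is counted from the complex of the two partners, unless something else is named. Also, by bond order is meant the Wiberg bond order in the IAO basis.

Three atoms carry the change: Si9, Si8 and H8. The bonds to read are Si9-Si8, Si9-H8 and Si8-H8. In the calculation, the point at 27% of the stretch of the path in which the bonds change has an electronic energy at B3LYP-D3(BJ)/def2-SVP in the gas phase of 9.8 kcal/mol above the complex of the two partners, with 2.67 Å for Si9-Si8 (bond order 0.30), 1.77 Å for Si9-H8 (0.38), 1.56 Å for Si8-H8 (0.56).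

Where does the transition state lie on this path? The transition state comes at 57% of the stretch of the path in which the bonds change. How does that place compare with the bonds themselves: is the transition state early, central or late? Early or late is judged here by the bond orders: on average the three forming and breaking bonds have come 53% of their way at the transition state (early under 40%, late over 60%), which makes it central; the place on the way, in per cent of the stretch, is a second measure. How high is it? The calculation finds a barrier that comes to 13.7 kcal/mol in electronic energy above the complex of the two partners at B3LYP-D3(BJ)/def2-SVP in the gas phase. Beside it stands a barrier that comes to 10.0 kcal/mol in electronic energy above the complex of the two partners at ωB97M-V/def2-TZVP//B3LYP-D3(BJ)/def2-SVP in the gas phase. The path runs in one stage.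

Now turn again to the forming bonds Si9-Si8 and Si9-H8 and to the breaking bond Si8-H8. Beyond the transition state, the point at 99% of the stretch of the path in which the bonds change has an electronic energy at B3LYP-D3(BJ)/def2-SVP in the gas phase of 0.0 kcal/mol above the complex of the two partners, with 2.34 Å for Si9-Si8 (bond order 0.88), 1.54 Å for Si9-H8 (0.87), 2.38 Å for Si8-H8 (0.04). From the point at 99% of that stretch the energy has 34.0 kcal/mol yet to fall to the minimum at the product end of the path. The step has a reaction energy of -34.0 kcal/mol in electronic energy between the minima at the two ends of the path at B3LYP-D3(BJ)/def2-SVP in the gas phase.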